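`COc1ccc(/[CH:7]=[CH:3]/[CH2:6][S:2][C:8]#[N:4])cc1>>COc1ccc([C@H:7]([CH:3]=[CH2:6])[N:4]=[C:8]=[S:2])cc1`

`C/[CH:7]=[CH:3]/[CH2:6][S:2][C:8]#[N:4]>>C[C@@H:7]([CH:3]=[CH2:6])[N:4]=[C:8]=[S:2]`

The pair shown is made of two reactions of a single class: from left to right as drawn, a [3,3]-sigmatropic rearrangement of an allylic cyanate or thiocyanate to an isocyanate or isothiocyanate each time.

One change separates the two structures: the group on C7 is 4-methoxyphenyl in the 4-methoxyphenyl member and methyl in the methyl member. Left-hand side, both members: an allylic thiocyanate. The allyl unit runs C6, C3, C7, with the alkene between C3 and C7. S2 sits on the methylene end, C6, and carries the cyano group, C8 and N4. Right-hand side, both members: an allylic isothiocyanate. N4 now sits on C7, the opposite end of the allyl unit, C7 is a stereocentre, and the alkene lies between C3 and the new methylene end, C6. The chain N4, C8, S2 ends in sulfur. Note for both reactions: the N4-C7 bond is new on the right-hand side and the S2-C6 bond is gone. C3-C7 drops to a single bond, C6-C3 rises to a double bond, C8-S2 rises to a double bond, and N4-C8 goes from triple to double. The varied group is bonded directly to C7 on each side, on an atom whose bonds change: the alkene carbon on the left-hand side, the carbon bearing N4 on the right-hand side.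

Reactants and products keep the structures optimised at B3LYP-D3(BJ)/def2-SVP, at whichever level their energy is computed; a reaction energy is, for both members, the difference between the reactant and the product, each at its lowest located minimum, left-hand side subtracted from right-hand side; the four reaction energies are electronic energies, computed for the gas phase; two reaction energies within 1.0 kcal/mol of each other are too close to call; otherwise the more negative one is named as the lower.

At M06-2X/def2-TZVP the reaction energy of the 4-methoxyphenyl member is -1.4 kcal/mol and that of the methyl member -4.8 kcal/mol; the methyl member's reaction energy is the lower of the two, by 3.4 kcal/mol.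

At ωB97M-V/def2-TZVP the 4-methoxyphenyl member shows a reaction energy of -0.8 kcal/mol, the methyl member one of -3.1 kcal/mol; the difference comes to 2.3 kcal/mol, and the lower value belongs to the methyl member.

Run the methyl member's reaction forwards and the 4-methoxyphenyl member's backwards, on paper: the energy of that exchange is the methyl member's reaction energy less the 4-methoxyphenyl member's.

As the level changes, the 4-methoxyphenyl member's reaction energy shifts by +0.6 kcal/mol, the methyl member's by +1.7 kcal/mol; the difference reads -3.4 kcal/mol at M06-2X/def2-TZVP and -2.3 kcal/mol at ωB97M-V/def2-TZVP and so changes by 1.1 kcal/mol.

The count for this class covers 206 pairs built from 148 reactions: a pair's difference changes by a median of 0.4 kcal/mol, against 1.7 kcal/mol for a reaction energy alone, both as sizes; in eight pairs out of ten the change is 0.7 kcal/mol or less; a lower member is named at M06-2X/def2-TZVP in 148 pairs; at ωB97M-V/def2-TZVP that member stays lower in 142, gives way in none, and the call is too close in 6; this pair was itself counted.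

For one more pair from the class, no correction is applied: the difference at M06-2X/def2-TZVP is taken over at ωB97M-V/def2-TZVP, and eight times out of ten that misses by 0.7 kcal/mol or less; the lower member stays the lower in 142 of 148 pairs that can be ranked; the 0.4 kcal/mol of a difference compares with 1.7 kcal/mol for a reaction energy on its own: at least double; the accuracy of either level is not what these counts test.

This pair: a change of 1.1 kcal/mol in the difference, outside the 0.7 kcal/mol that covers eight pairs in ten; the methyl member stays the lower member, at M06-2X/def2-TZVP and at ωB97M-V/def2-TZVP.

How often such an estimate holds was counted on some computed cases of the class; for further cases it may hold less often.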